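Compound P, `C(F)(F)(c1nccc(c1)OCc1n[n:2]2c(nc([cH:8][c:7]2-[c:3]2[cH:5]cc(F)c[c:6]2[F:1])C(N)=O)c1)F`, begins at a pyridine ring bearing a trifluoromethyl group; an ether oxygen and a methylene group lead from that ring to a fused pair of nitrogen-rich aromatic rings, and at C7 of this pair the bond C3-C7 holds a difluorophenyl ring. Behind both geometries and energies stands OrbMol v2 (a neural network potential). Compound Q, `C1[C@@H](C(CN(C1)c1c([O:10]C)[c:12]2[n:15]([cH:11]c(C(O)=O)c(c2c(N)c1F)=O)-[c:9]1[c:13](cc(c[cH:16]1)F)F)(C)C)N`, begins at a piperidine ring carrying an amino group and a pair of methyl groups on adjacent carbons; the piperidine nitrogen joins a quinolone core that bears a fluorine, an amino group, a methoxy group, a ketone and a carboxylic acid, and at N15 of this core the bond N15-C9 holds a difluorophenyl ring. The step, each time, is a turn about the bond linking two aromatic rings, through the flat form. The swinging ring is the same in both drawings, with one fluorine beside the axis and one opposite it. Both cores also place a carbonyl-bearing group one step beyond the ring atom that holds a hydrogen: the carboxamide beside C8, the carboxylic acid beside C11. The axes differ at the core end, where compound P has carbon C7 and compound Q has nitrogen N15. Around C3-C7 of compound P, N2 belongs to a fused ring, C8 bears a hydrogen, C6 bears a fluorine and C5 bears a hydrogen. In the flat form of compound P C6 lines up with C8, and C5 with N2. N2 keeps all its bonds inside the fused rings and carries no group of its own. Barriers count from the starting minimum, as gas-phase electronic energy. The motion demands a climb of 5.7 kcal/mol to the saddle point for compound P. A single starting conformer stands behind each barrier. The twist of one ring against the other of compound P reads 1° at the top of the barrier, against about 50° in the starting form and about 50° in the final form. On the edge where C6 of compound P faces C8, the closest contact at the top of the barrier is F1···H8 at 1.99 Å. End minus start of compound P comes to 0.8 kcal/mol, and the two count as level. The potential approximates ωB97M-V/def2-TZVPD. Next to the axis of compound Q, C11 bears a hydrogen, C12 belongs to a fused ring, C16 bears a hydrogen and C13 bears a fluorine. Going through the plane brings C12 of compound Q past C16 and C11 past C13. The carbon beyond C12 carries the methoxy group, and its oxygen O10 leans into the path of the swinging ring's edge. The same passage here costs a barrier of 15.3 kcal/mol for compound Q. The twist about N15-C9 of compound Q is about 60° in the starting form, 17° at the top of the barrier and about 70° in the final form. Each molecule has one computed saddle point here, and more may exist. Where C12 of compound Q passes C16, the nearest approach is O10···H16 at 2.10 Å. The end minus the start of compound Q is 0.1 kcal/mol, too little to call one the lower. The molecules differ in more than the groups beside the axis. With that caution stated, the exam answer sets the two computed passages side by side. Compound Q has the higher barrier, 9.6 kcal/mol above that of compound P.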